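`Clc1ccccc1[N:4]=[N+:2]=[N-:6].N#C[C:8](C#N)=[CH2:5]`

I start with the azide. N4 carries the chlorophenyl ring, N2 sits in the middle, and N6 is the bare end. On the alkene, C5 is a methylene end and C8 carries two cyano groups. I write the step down as drawn: `Clc1ccccc1[N:4]=[N+:2]=[N-:6].N#C[C:8](C#N)=[CH2:5]>>N#C[C:8]1(C#N)[N:6]=[N:2][N:4](c2ccccc2Cl)[CH2:5]1`. N4-C5 forms and N6-C8 forms. The product is a five-membered ring.

As drawn, from left to right, this step is a 1,3-dipolar cycloaddition of an azide to an alkene.

How high should the climb be? The forecaster reasoned that the two cyano groups should strongly lower the empty orbital of the alkene. It reasoned that the aryl group would let the azide act as the nucleophilic partner. The forecaster pictured negative charge developing on C8 and thought that both cyano groups would stabilize it. The forecaster concluded that the barrier should sit low next to those of unactivated alkenes.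

The reaction energy is the other question. The forecaster reasoned that two pi bonds would be traded for two new bonds. It argued that the azide would give up its stabilizing delocalization, and it thought that the weak nitrogen chain in the product would cost energy too. The forecaster judged that saturating C8 should lose little cyano conjugation. A clearly downhill step was expected.

Now I need a reference point. I fix it here: what follows is electronic energy at ωB97M-V/def2-TZVP on geometries from B3LYP-D3(BJ)/def2-SVP in the gas phase, with each barrier counted from the separated molecules, wherever nothing else is named.

I start with the bare climb. The calculation finds a barrier that comes to 11.9 kcal/mol above the separated molecules, in electronic energy at ωB97M-V/def2-TZVP//B3LYP-D3(BJ)/def2-SVP in the gas phase. The blind forecast of 16.0 kcal/mol for the barrier in electronic energy above the separated molecules at ωB97M-V/def2-TZVP//B3LYP-D3(BJ)/def2-SVP in the gas phase lies 4.1 kcal/mol over the calculated value.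

I go through the kinds of energy in turn. Zero-point energy is the vibrational energy that a molecule keeps even in its lowest state. With that term included, I reach a barrier that comes to 12.8 kcal/mol above the separated molecules, in electronic energy with zero-point energy at ωB97M-V/def2-TZVP//B3LYP-D3(BJ)/def2-SVP in the gas phase.

Enthalpy is next, and I write down a barrier that comes to 12.5 kcal/mol above the separated molecules, in enthalpy at ωB97M-V/def2-TZVP//B3LYP-D3(BJ)/def2-SVP in the gas phase.

Free energy comes after that, and I note a barrier that comes to 25.7 kcal/mol above the separated molecules, in free energy (harmonic, 1 atm) at ωB97M-V/def2-TZVP//B3LYP-D3(BJ)/def2-SVP in the gas phase. Treating the low modes separately brings me to a barrier that comes to 26.4 kcal/mol above the separated molecules, in free energy (low modes after Grimme, 1 atm) at ωB97M-V/def2-TZVP//B3LYP-D3(BJ)/def2-SVP in the gas phase.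

The standard state is my final switch. The harmonic treatment then gives a barrier that comes to 23.8 kcal/mol above the separated molecules, in free energy (harmonic, 1 M) at ωB97M-V/def2-TZVP//B3LYP-D3(BJ)/def2-SVP in the gas phase. The low-mode treatment gives a barrier that comes to 24.5 kcal/mol above the separated molecules, in free energy (low modes after Grimme, 1 M) at ωB97M-V/def2-TZVP//B3LYP-D3(BJ)/def2-SVP in the gas phase.

Where does the step lead? The path ends with a reaction energy of -16.2 kcal/mol between the minima at the two ends of the path, in electronic energy at ωB97M-V/def2-TZVP//B3LYP-D3(BJ)/def2-SVP in the gas phase. The geometry calculation has a reaction energy of -8.4 kcal/mol between the minima at the two ends of the path, in electronic energy at B3LYP-D3(BJ)/def2-SVP in the gas phase. I close the balance with a reaction energy of -22.6 kcal/mol between the separate, relaxed molecules of the two sides, in electronic energy at ωB97M-V/def2-TZVP//B3LYP-D3(BJ)/def2-SVP in the gas phase. The blind forecast of -24.0 kcal/mol for the reaction energy in electronic energy between the separate, relaxed molecules of the two sides at ωB97M-V/def2-TZVP//B3LYP-D3(BJ)/def2-SVP in the gas phase lies 1.4 kcal/mol under the calculated value and counts as a hit.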